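What becomes of the ketene and the alkyne in this step, atom by atom?

Start with what is drawn. On the left, the ketene `O=[C:2]=[C:4](Cl)Cl` carries two chlorine atoms on C4, and C2 next to it carries the oxygen; in the alkyne `[CH:9]#[CH:6]`, C6 and C9 each carry one hydrogen. On the right stands the cyclobutenone `O=[C:2]1[C:4](Cl)(Cl)[CH:6]=[CH:9]1`. The step drawn here, read from left to right, is a [2+2] cycloaddition of a ketene with an alkyne to a cyclobutenone.

Now take the two sides bond by bond. On the product side two bonds are new: C4-C6 forms, joining the chlorine-bearing carbon to one alkyne carbon, and C2-C9 forms, joining the carbon that holds the oxygen to the other. No bond breaks as drawn. C4-C2, a double bond in the ketene, drops to a single bond. C9-C6, a triple bond in the alkyne, is a double bond in the product. The product holds a four-membered ring of carbon atoms.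

By reaction energy is meant the difference between the separate, relaxed molecules of the two sides; only the level of the energy changes: the geometries are those of B3LYP-D3(BJ)/def2-SVP; all energies are electronic energies in the gas phase. For this step the calculation gives a reaction energy of -52.4 kcal/mol at B3LYP/def2-SVP and of -56.8 kcal/mol at B3LYP-D3(BJ)/def2-SVP; that is a shift of -4.4 kcal/mol. In this class, with 76 steps counted, the median shift is -5.5 kcal/mol, with eight of ten between -7.5 kcal/mol and -4.1 kcal/mol; this step is among those counted and lies inside that span. For a further step in this class, the estimate of the reaction energy at B3LYP-D3(BJ)/def2-SVP is the value at B3LYP/def2-SVP less 5.5 kcal/mol, give or take 2.0 kcal/mol, that span's farthest reach from its median; the margin is on the shift between the two levels alone, not on how accurate either level is. For this step the rule yields -52.4 kcal/mol less 5.5 kcal/mol, that is -57.9 kcal/mol; the value computed at B3LYP-D3(BJ)/def2-SVP is -56.8 kcal/mol; 1.1 kcal/mol apart, inside the margin.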